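`c1coc(/[CH:1]=[CH:5]/[CH:4]=[CH2:3])c1.COC(=O)[CH:6]=[CH2:9]`

Two bonds have to form, C3-C6 and C1-C9, in the reaction as drawn, `c1coc(/[CH:1]=[CH:5]/[CH:4]=[CH2:3])c1.COC(=O)[CH:6]=[CH2:9]>>COC(=O)[C@H:6]1[CH2:3][CH:4]=[CH:5][C@H:1](c2ccco2)[CH2:9]1`. In the same step, C6-C9 drops to a single bond, C3-C4 drops to a single bond, C5-C1 drops to a single bond, and C4-C5 rises to a double bond. The atoms C1, C5, C4, C3, C6 and C9 end up in one six-membered ring, which carries the ester group on C6 and the furan ring on C1. The step drawn here, read from left to right, is a Diels-Alder reaction. At the transition state the reacting atoms form a ring of six atoms, in the exo arrangement.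

This one saddle point can be quoted with several different numbers, all of them correct. How high is the barrier in bare electronic energy? Where does it stand once zero-point energy, enthalpy and free energy take the place of that energy? What do other levels of theory give on the same geometries? And where does the step lead?

Unless the sentence names something else, read every energy as electronic energy at ωB97M-V/def2-TZVP on geometries from B3LYP-D3(BJ)/def2-SVP in the gas phase and every barrier as measured from the separated molecules. For the bare electronic energy, the calculation arrives at a barrier that comes to 17.6 kcal/mol above the separated molecules, in electronic energy at ωB97M-V/def2-TZVP//B3LYP-D3(BJ)/def2-SVP in the gas phase. Zero-point energy is the energy of vibration that a molecule retains even in its lowest vibrational state. With that term in place, the step has a barrier that comes to 19.5 kcal/mol above the separated molecules, in electronic energy with zero-point energy at ωB97M-V/def2-TZVP//B3LYP-D3(BJ)/def2-SVP in the gas phase. Enthalpy is the next kind, with a barrier that comes to 18.7 kcal/mol above the separated molecules, in enthalpy at ωB97M-V/def2-TZVP//B3LYP-D3(BJ)/def2-SVP in the gas phase. The move to free energy brings a barrier that comes to 32.7 kcal/mol above the separated molecules, in free energy (harmonic, 1 atm) at ωB97M-V/def2-TZVP//B3LYP-D3(BJ)/def2-SVP in the gas phase. A different treatment of the low modes gives a barrier that comes to 33.7 kcal/mol above the separated molecules, in free energy (low modes after Grimme, 1 atm) at ωB97M-V/def2-TZVP//B3LYP-D3(BJ)/def2-SVP in the gas phase. Passing to the other standard state, the harmonic route leads to a barrier that comes to 30.8 kcal/mol above the separated molecules, in free energy (harmonic, 1 M) at ωB97M-V/def2-TZVP//B3LYP-D3(BJ)/def2-SVP in the gas phase. The low-mode treatment in that standard state then gives a barrier that comes to 31.8 kcal/mol above the separated molecules, in free energy (low modes after Grimme, 1 M) at ωB97M-V/def2-TZVP//B3LYP-D3(BJ)/def2-SVP in the gas phase.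

The level of theory is a separate question, and the geometries stay as they are. With the saddle point and the minima on both sides kept as optimised at B3LYP-D3(BJ)/def2-SVP, the barrier in electronic energy above the separated molecules in the gas phase comes to 12.3 kcal/mol at B3LYP-D3(BJ)/def2-SVP, 15.3 kcal/mol at M06-2X/6-311+G(d,p), 17.6 kcal/mol at ωB97X-D/6-311+G(d,p), 19.1 kcal/mol at ωB97X-D/def2-TZVP and 17.6 kcal/mol at ωB97M-V/def2-TZVP. Taking the levels one at a time, set against B3LYP-D3(BJ)/def2-SVP, M06-2X/6-311+G(d,p)//B3LYP-D3(BJ)/def2-SVP raises the barrier, counted from the separated molecules, by 3.0 kcal/mol; both barriers are in electronic energy in the gas phase. Next, set against B3LYP-D3(BJ)/def2-SVP, ωB97X-D/6-311+G(d,p)//B3LYP-D3(BJ)/def2-SVP raises the barrier, counted from the separated molecules, by 5.3 kcal/mol; both barriers are in electronic energy in the gas phase. Finally, set against B3LYP-D3(BJ)/def2-SVP, ωB97X-D/def2-TZVP//B3LYP-D3(BJ)/def2-SVP raises the barrier, counted from the separated molecules, by 6.8 kcal/mol; both barriers are in electronic energy in the gas phase.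

The step shows a reaction energy that comes to -34.1 kcal/mol between the minima at the two ends of the path, in electronic energy at B3LYP-D3(BJ)/def2-SVP in the gas phase. It ends on a reaction energy that comes to -39.5 kcal/mol between the minima at the two ends of the path, in electronic energy at ωB97M-V/def2-TZVP//B3LYP-D3(BJ)/def2-SVP in the gas phase.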